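What can be read off the drawings before any number is asked for? The first partner, `[H]/N=[CH:2]\[N:8]=[N:6]/[H]`, carries on its methine carbon C2 an imine nitrogen on one side and the chain N8, N6 on the other, and N6 ends in the hydrogen H6. The second partner, `C[C:1](N)=[O:5]`, has a carbonyl carbon C1 that bears a methyl group, an amino group and the oxygen O5. The products are `[H]/N=[CH:2]\[C:1](C)(N)[OH:5]` and `[N:6]#[N:8]`. To get there, C1-C2 forms and O5-H6 forms, while C2-N8 breaks and N6-H6 breaks. The reacting atoms H6, N6, N8, C2, C1 and O5 form a ring of six atoms at the transition state.

What would one expect from this alone? The forecaster reasoned that C2 is no true carbanion and that its push would have to come from the nitrogen chain. It reasoned that the amino group and the methyl group on C1 should damp the carbonyl carbon as a target, so the barrier was expected to be raised by both. The forecaster expected C1-C2 to change before N6-H6, since charge should build on O5 before H6 could become acidic enough to move. The forecaster pictured a path in two stages through a single saddle point, with addition expected to come before hydrogen transfer and loss of dinitrogen. The forecaster concluded that the transition state would be central.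

Two conventions have to be known before any number can be weighed. For the energies, barriers are counted from the complex of the two partners; unless something else is named they are given in electronic energy, in the gas phase, at B3LYP-D3(BJ)/def2-SVP. For the bonds, bond orders are Wiberg bond orders in the IAO basis and charges are IAO charges.

Where do the four bonds stand at the reactant end of the stretch? What needs looking at is the distance from H6 to O5 and the gap between the two carbons: at 1% of the stretch of the path in which the bonds change the electronic energy at B3LYP-D3(BJ)/def2-SVP in the gas phase is 12.2 kcal/mol above the complex of the two partners, with C1-C2 at 2.64 Å (bond order 0.02), O5-H6 at 1.61 Å (0.11), C2-N8 at 1.49 Å (1.01), N6-H6 at 1.05 Å (0.79).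

How high is the top? At the level of the geometry the climb ends in a barrier in electronic energy above the complex of the two partners at B3LYP-D3(BJ)/def2-SVP in the gas phase that comes to 37.0 kcal/mol. Does a second level say the same? On the same geometry it yields a barrier in electronic energy above the complex of the two partners at ωB97M-V/def2-TZVP//B3LYP-D3(BJ)/def2-SVP in the gas phase that comes to 45.0 kcal/mol. On the height, the blind forecast of 30.0 kcal/mol for the barrier in electronic energy above the complex of the two partners at B3LYP-D3(BJ)/def2-SVP in the gas phase was 7.0 kcal/mol too low.

And where on the path is that top? The transition state lies at 39% of the stretch of the path in which the bonds change. The blind forecast that the transition state would be central holds: judged by how far the bond changes have come, the transition state is central.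

What is to be looked at beyond the top? The place of H6 between N6 and O5, the link from C2 to the departing nitrogen, and the gap between the carbons: at 50% of the stretch of the path in which the bonds change the electronic energy at B3LYP-D3(BJ)/def2-SVP in the gas phase is 32.7 kcal/mol above the complex of the two partners, with C1-C2 at 2.28 Å (bond order 0.36), O5-H6 at 1.00 Å (0.66), C2-N8 at 1.96 Å (0.37), N6-H6 at 1.52 Å (0.21).

Which of the bonds can be tied to one another? The computed path ties two of them: along the path O5-H6 and C2-N8 change together. As to the number of stages, the blind forecast that the path would run in two stages does not hold: along the path the bonds change in one stage. Concerning the sequence of the carbon-carbon bond and the bond from nitrogen to hydrogen, the forecast that C1-C2 would change before N6-H6 along the path has the numbers leaning against it: they put N6-H6 ahead, though not by enough on every measure for a firm call.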